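Bonds to make here, in `C1CC[CH:3]=[N+:8]([O-:5])C1.c1coc(C[C:7]#[CH:6])n1>>c1coc(C[C:7]2=[CH:6][O:5][N:8]3CCCC[C@@H:3]32)n1`: C3-C7 and O5-C6. Nothing is drawn as breaking outright: C3-N8 drops to a single bond, and C7-C6 drops to a double bond. As drawn, from left to right, this step is a 1,3-dipolar cycloaddition of a nitrone to an alkyne.

Left partner, `[O-:5][N+:8]1=[CH:3]CCCC1`: a six-membered ring holding N8 and C3. C3 is the ring carbon double-bonded to N8 and carries one hydrogen. N8 has the positive formal charge, and O5, bonded to N8 outside the ring, has the negative one. Right partner, `[CH:6]#[C:7]Cc1ncco1`: a carbon-carbon triple bond at the end of a chain, with C6 as the end carbon and its hydrogen. C7 carries a methylene group, and that methylene links to a five-membered ring containing one oxygen and one nitrogen.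

In the product, `[CH:6]1=[C:7](Cc2ncco2)[C@H:3]2CCCC[N:8]2[O:5]1`, C3 is bonded to C7 and O5 to C6. That closes a new ring through C3, C7, C6, O5 and N8, fused to the old ring along C3-N8. The methylene group and its ring stay on C7. At the saddle point the reacting atoms form a ring of five atoms.

Note on the geometries: the saddle point and the minima on both sides were optimised at B3LYP-D3(BJ)/def2-SVP, and every other level is a single point on those geometries. Open questions: how high is the barrier at each level, and how far do the numbers differ from level to level? What does the reaction energy come to at each of them?

Here the level is B3LYP-D3(BJ)/def2-SVP in the gas phase, energies are told in electronic energy and a barrier is measured from the separated molecules, save where something else is named. For this saddle point the calculation gives a 3.8 kcal/mol barrier at B3LYP-D3(BJ)/def2-SVP in the gas phase, in electronic energy, above the separated molecules. The first single point has a 3.9 kcal/mol barrier at B3LYP-D3(BJ)/6-31G(d)//B3LYP-D3(BJ)/def2-SVP in the gas phase, in electronic energy, above the separated molecules. The second single point has a 10.1 kcal/mol barrier at M06-2X/6-311+G(d,p)//B3LYP-D3(BJ)/def2-SVP in the gas phase, in electronic energy, above the separated molecules.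

Now the other end of the path, the product against the two reactants. On the optimised structures the step comes to a reaction energy of -52.1 kcal/mol at B3LYP-D3(BJ)/def2-SVP in the gas phase, in electronic energy, between the separate, relaxed molecules of the two sides. The first single point has a reaction energy of -53.7 kcal/mol at B3LYP-D3(BJ)/6-31G(d)//B3LYP-D3(BJ)/def2-SVP in the gas phase, in electronic energy, between the separate, relaxed molecules of the two sides. The second single point has a reaction energy of -51.0 kcal/mol at M06-2X/6-311+G(d,p)//B3LYP-D3(BJ)/def2-SVP in the gas phase, in electronic energy, between the separate, relaxed molecules of the two sides.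

Next, the barrier shifts against the geometry's own level, in the same order. From B3LYP-D3(BJ)/def2-SVP to B3LYP-D3(BJ)/6-31G(d)//B3LYP-D3(BJ)/def2-SVP the barrier, counted from the separated molecules, moves by 0.1 kcal/mol: the two values count as about the same; both barriers are in electronic energy in the gas phase. And for the second single point, from B3LYP-D3(BJ)/def2-SVP to M06-2X/6-311+G(d,p)//B3LYP-D3(BJ)/def2-SVP the barrier, counted from the separated molecules, rises by 6.3 kcal/mol; both barriers are in electronic energy in the gas phase.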